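`C=[C:5]1[O:6][CH2:8][C@@H:2]1C`

Let us start with the ring of four reacting atoms at the saddle point: C2, C5, O6 and C8. We draw the reactant, `C=[C:5]1[O:6][CH2:8][C@@H:2]1C`, on the left of the board. C5 carries the outer methylene group and is bonded to O6 and to C2. C2 carries the methyl group and is bonded to C8. C8 is the methylene group that links back to O6.

On the right we draw what comes out, `C=[C:5]=[CH:2]C` and `[O:6]=[CH2:8]`. Reading from one side to the other, C2-C8 breaks and C5-O6 breaks. C2-C5 rises to a double bond, and C8-O6 rises to a double bond as well. One molecule becomes two, and C5 ends up as the central carbon between two double bonds.

Before we put any energy on the board we fix our convention: the level is B3LYP-D3(BJ)/def2-SVP in the gas phase and the energies are given in electronic energy, unless something else is named; a barrier is counted from the minimum at the reactant end of the path. The saddle point and the minima on both sides of it were optimised there, and the other two levels are single points on those structures.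

Now the open questions. How high is the climb to this saddle point? What does the number become when we keep the structures and change the level? And by how much does each of the two other levels shift it?

We take the shifts before the barriers. For the first of the two, set against B3LYP-D3(BJ)/def2-SVP, M06-2X/def2-TZVP//B3LYP-D3(BJ)/def2-SVP raises the barrier, counted from the minimum at the reactant end of the path, by 3.6 kcal/mol, both in electronic energy in the gas phase. For the second, set against B3LYP-D3(BJ)/def2-SVP, ωB97M-V/def2-TZVP//B3LYP-D3(BJ)/def2-SVP raises the barrier, counted from the minimum at the reactant end of the path, by 2.5 kcal/mol, both in electronic energy in the gas phase.

Then the barriers themselves, written under one another in the same order of levels. At the geometry's own level the calculation gives a barrier of 79.1 kcal/mol in electronic energy above the minimum at the reactant end of the path at B3LYP-D3(BJ)/def2-SVP in the gas phase. Beneath it we write a barrier of 82.7 kcal/mol in electronic energy above the minimum at the reactant end of the path at M06-2X/def2-TZVP//B3LYP-D3(BJ)/def2-SVP in the gas phase. The bottom line of the column is a barrier of 81.7 kcal/mol in electronic energy above the minimum at the reactant end of the path at ωB97M-V/def2-TZVP//B3LYP-D3(BJ)/def2-SVP in the gas phase.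

The reaction energies get a column of their own on the board. We find a 24.2 kcal/mol reaction energy in electronic energy between the minima at the two ends of the path at B3LYP-D3(BJ)/def2-SVP in the gas phase. Next comes a 24.9 kcal/mol reaction energy in electronic energy between the minima at the two ends of the path at M06-2X/def2-TZVP//B3LYP-D3(BJ)/def2-SVP in the gas phase. The column closes with a 26.2 kcal/mol reaction energy in electronic energy between the minima at the two ends of the path at ωB97M-V/def2-TZVP//B3LYP-D3(BJ)/def2-SVP in the gas phase.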